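For the step `c12[C@H](CCc2cccc1)CCNC(=O)c1ccc(-[c:9]2[n:8][n:11][c:10](C)[n:1][n:2]2)cc1.[C@@H]12CC[C@@H](C1)[CH:6]=[CH:5]2>>C(C[C@H]1CCc2ccccc12)NC(c1ccc(cc1)[C@@:9]12[N:8]=[N:11][C@:10]([C@H:5]3[C@H]4C[C@@H]([C@@H:6]13)CC4)(C)[N:1]=[N:2]2)=O`, which bonds change, what does the transition state look like, and how high does the barrier lie?

C9-C6 and C10-C5 are the two bonds that form. They join the ring carbons C9 and C10 of the substrate to the alkene carbons C6 and C5 of the norbornene. C6-C5 turns into a single bond. In the ring of the substrate, N2-C9, C9-N8, C10-N1 and C10-N11 drop to single bonds, while N1-N2 and N8-N11 rise to double bonds. The drawn structures show no bond that breaks.

As drawn, the step is a cycloaddition of an alkene to a tetrazine, as far as the bicycle that still holds nitrogen.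

Next come the groups on the reacting atoms. C10 carries a methyl group. C9 carries a benzene ring, and that ring bears an amide side chain at its para position. C5 and C6 each carry one hydrogen and one bridgehead carbon of the norbornene. The two carbons of the substrate that react therefore bear different groups, while the two alkene carbons bear like ones.

This raises three questions. Do the two new bonds have equal lengths at the saddle point? What are the bond orders there, in the new bonds and in the old ones? Which partner gives up charge? Both energies and geometries are those of OrbMol v2, a neural network potential. The potential approximates ωB97M-V with def2-TZVPD. Geometries and energies both carry a correction from a small network trained on like steps at the potential's target DFT level.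

On the lengths, C9-C6 at the saddle, 2.19 Å, is longer than C10-C5, 2.15 Å.

GFN2-xTB yielded the Wiberg bond orders and the charges.

The new bonds appear as C9-C6 with a bond order of 0.27 at the saddle and C10-C5 with a bond order of 0.29. The alkene bond of the norbornene appears as C6-C5 with a bond order of 1.52. Around C9 the ring has N2-C9 with a bond order of 1.21 and C9-N8 with a bond order of 1.25. Around C10 it has C10-N1 with a bond order of 1.22 and C10-N11 with a bond order of 1.25. The two nitrogen pairs show N1-N2 with a bond order of 1.55 and N8-N11 with a bond order of 1.51.

As for the partners, the norbornene has given up electron density at the transition state, and the substrate has taken up electron density at the transition state.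

In the bicycle the new bonds appear as a C9-C6 distance of 1.56 Å at the product end and a C10-C5 distance of 1.55 Å in the path's last minimum.

That leaves the energies: what is the barrier, and where does the step finish?

Barriers are counted from the separated molecules, in gas-phase electronic energy.

For this step the calculation yields an activation barrier of 7.9 kcal/mol. One initial conformer underlies the barrier.

The two sides of the drawn reaction are separated by an energy of reaction of -29.4 kcal/mol between the separate, relaxed molecules of both sides.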